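As drawn in `O=[N+]([O-])c1ccc([C:8]#[N+:7][CH2-:9])cc1.FC(F)[C:4]#[CH:5]>>O=[N+]([O-])c1ccc([C:8]2=[N:7][CH2:9][C:4](C(F)F)=[CH:5]2)cc1`, each of the four reacting carbons has its own surroundings: C8 bears a para-nitrophenyl ring, C9 is a methylene end with two hydrogens, C4 bears a difluoromethyl group, and C5 bears one hydrogen. The step drawn here, read from left to right, is a 1,3-dipolar cycloaddition of a nitrile ylide to an alkyne.

On the left stand two molecules. The ylide `[CH2-:9][N+:7]#[C:8]c1ccc([N+](=O)[O-])cc1` has a carbon-nitrogen triple bond between C8 and N7, and N7 links C8 to C9. It carries a formal positive charge on N7 and a formal negative charge on C9, and its nitro group stands on the benzene ring in the position para to C8. The alkyne `[CH:5]#[C:4]C(F)F` is a chain of three carbons, with its triple bond between C4 and C5 and two fluorine atoms on the carbon attached to C4.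

On the right stands one molecule, `O=[N+]([O-])c1ccc([C:8]2=[N:7][CH2:9][C:4](C(F)F)=[CH:5]2)cc1`, with no formal charge at N7 or C9. Two bonds are new on the product side. C8-C5 forms between the aryl-bearing carbon of the ylide and the hydrogen-bearing end of the alkyne. C9-C4 forms between the methylene end and the carbon that carries the difluoromethyl group. These two bonds close a five-membered ring of C8, N7, C9, C4 and C5. No bond breaks as drawn. C5-C4, a triple bond in the alkyne, stands as a double bond in the product, and the atoms C8 and N7, triply bonded in the ylide, are doubly bonded there.

Electronic energies in the gas phase are used throughout; one set of geometries, optimised at B3LYP-D3(BJ)/def2-SVP, serves both levels; by reaction energy is meant the difference between the separate, relaxed molecules of the two sides. This step's reaction energy reads -92.7 kcal/mol at B3LYP/def2-SVP and -99.1 kcal/mol at B3LYP-D3(BJ)/def2-SVP; that is a shift of -6.4 kcal/mol. Within the class, over 296 counted steps, shifts run from -9.4 kcal/mol to -5.8 kcal/mol in eight cases of ten, with a median of -7.3 kcal/mol; among those counted, this step lies inside that span. With a further step of this class in hand, the estimate of the reaction energy at B3LYP-D3(BJ)/def2-SVP is the value at B3LYP/def2-SVP less 7.3 kcal/mol, with a margin of 2.1 kcal/mol, as far as that span reaches from the median; that margin is on the change of level alone. On this step: -92.7 kcal/mol less 7.3 kcal/mol gives -100.0 kcal/mol, against -99.1 kcal/mol at B3LYP-D3(BJ)/def2-SVP, a gap of 0.9 kcal/mol, inside the margin.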